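Start with the bonds, and read them off the step as drawn: `CN(C)[C@@H]1[C@@H](C#N)[C@:5]2(C)[N:8]=[N:1][C@H:4]1[N:9]=[N:7]2>>CN(C)[C@@H]1[C@@H](C#N)[C:5](C)=[N:8][N:1]=[CH:4]1.[N:9]#[N:7]`. Two bonds break, C5-N7 and N9-C4, and nothing new joins two atoms that were apart. What becomes of the others? C5-N8 rises to a double bond, C4-N1 rises to a double bond, N1-N8 drops to a single bond, and N7-N9 rises to a triple bond. Look at the reactant as well. C5 carries the methyl group and C4 a hydrogen. N1 and N8 make one nitrogen bridge between those two carbons, and N7 and N9 make the other. The third link is a pair of carbons: the one joined to C5 bears the cyano group, the one joined to C4 bears the dimethylamino group. Remove N7 and N9, and you are left with a six-membered ring.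

The step drawn here, read from left to right, is a retro-Diels-Alder loss of dinitrogen from the bridged adduct of an azine and an alkene or allene.

The saddle point and the minima on both sides were optimised at B3LYP-D3(BJ)/def2-SVP in the gas phase, and every other level here is a single point on those structures. So you have two open questions. How high is the barrier at each level? And how far does the number differ from one level to the next? For everything that comes, unless the sentence names something else, read every energy as electronic energy at B3LYP-D3(BJ)/def2-SVP in the gas phase and every barrier as measured from the reactant at its lowest located minimum.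

Take the shifts in turn. Two levels share one basis set, so start there. With B3LYP-D3(BJ)/def2-SVP as the reference, B3LYP/6-31G(d)//B3LYP-D3(BJ)/def2-SVP moves the barrier, counted from the reactant at its lowest located minimum, by no more than 0.4 kcal/mol, in electronic energy in the gas phase: the two values count as about the same. The second of that pair carries the dispersion term in its name, and with B3LYP-D3(BJ)/def2-SVP as the reference, B3LYP-D3(BJ)/6-31G(d)//B3LYP-D3(BJ)/def2-SVP moves the barrier, counted from the reactant at its lowest located minimum, by no more than 0.2 kcal/mol, in electronic energy in the gas phase: the two values count as about the same. Now take a level with another name, and with B3LYP-D3(BJ)/def2-SVP as the reference, PBE0-D3(BJ)/def2-TZVP//B3LYP-D3(BJ)/def2-SVP gives a barrier, counted from the reactant at its lowest located minimum, that is 2.4 kcal/mol higher, in electronic energy in the gas phase. The remaining two levels share a name and differ in basis set. On the first of these, with B3LYP-D3(BJ)/def2-SVP as the reference, ωB97X-D/6-311+G(d,p)//B3LYP-D3(BJ)/def2-SVP gives a barrier, counted from the reactant at its lowest located minimum, that is 3.0 kcal/mol higher, in electronic energy in the gas phase. On the other, with B3LYP-D3(BJ)/def2-SVP as the reference, ωB97X-D/def2-SVP//B3LYP-D3(BJ)/def2-SVP gives a barrier, counted from the reactant at its lowest located minimum, that is 4.2 kcal/mol higher, in electronic energy in the gas phase.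

What are the barriers themselves, level by level? One set of structures, the saddle point and the minima on both sides as optimised at B3LYP-D3(BJ)/def2-SVP, gives a barrier in electronic energy above the reactant at its lowest located minimum in the gas phase of 9.3 kcal/mol at B3LYP-D3(BJ)/def2-SVP, 8.9 kcal/mol at B3LYP/6-31G(d), 9.1 kcal/mol at B3LYP-D3(BJ)/6-31G(d), 11.7 kcal/mol at PBE0-D3(BJ)/def2-TZVP, 12.3 kcal/mol at ωB97X-D/6-311+G(d,p) and 13.5 kcal/mol at ωB97X-D/def2-SVP.

Now the energy of the whole step, with the ring and the dinitrogen as separate molecules. The step carries a reaction energy of -31.3 kcal/mol at B3LYP-D3(BJ)/def2-SVP in the gas phase, in electronic energy, between the separate, relaxed molecules of the two sides. Next stands a reaction energy of -35.4 kcal/mol at B3LYP/6-31G(d)//B3LYP-D3(BJ)/def2-SVP in the gas phase, in electronic energy, between the separate, relaxed molecules of the two sides, then a reaction energy of -29.5 kcal/mol at B3LYP-D3(BJ)/6-31G(d)//B3LYP-D3(BJ)/def2-SVP in the gas phase, in electronic energy, between the separate, relaxed molecules of the two sides. Then comes a reaction energy of -27.0 kcal/mol at PBE0-D3(BJ)/def2-TZVP//B3LYP-D3(BJ)/def2-SVP in the gas phase, in electronic energy, between the separate, relaxed molecules of the two sides. The remaining two are a reaction energy of -33.9 kcal/mol at ωB97X-D/6-311+G(d,p)//B3LYP-D3(BJ)/def2-SVP in the gas phase, in electronic energy, between the separate, relaxed molecules of the two sides and a reaction energy of -30.8 kcal/mol at ωB97X-D/def2-SVP//B3LYP-D3(BJ)/def2-SVP in the gas phase, in electronic energy, between the separate, relaxed molecules of the two sides.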